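`[H]/N=[CH:3]\[C:1](N)=[C:9]=N`

Which groups sit on or next to the reacting atoms? C1 stands in the middle of a three-carbon chain and bears an amino group. C3 and C9 are its two neighbours, and each of them is double-bonded to a nitrogen that bears one hydrogen. The step is drawn as `[H]/N=[CH:3]\[C:1](N)=[C:9]=N>>[H]/N=[CH:9]/[C:1](N)=[C:3]=N`.

A carbon-hydrogen bond forms, a carbon-hydrogen bond breaks, a carbon-carbon single bond becomes a double bond and a carbon-carbon double bond becomes a single bond: this pattern the step shares with the other members of its class, steps that start from one molecule, all from a public data set, all recomputed alike. Membership goes by the changing bonds and by which of them share an atom, not by what else the molecule bears; the largest member has 8 non-hydrogen atoms.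

What is the reactant? It is an open chain with two unsaturated ends. C3 bears H3 and is the carbon of an imine unit, joined to C1 by a single bond. C9 bears no hydrogen and carries two double bonds, one to C1 and one to its nitrogen, which makes it the central carbon of a ketenimine unit.

Which bonds change? H3 is the one atom that changes its partner: C3-H3 breaks and C9-H3 forms. C1-C3 rises to a double bond, and C1-C9 drops to a single bond. At the saddle point C1, C3, H3 and C9 form a ring of four atoms.

What is new in the product? C9 now bears the former H3 and is the carbon of the new imine unit. C3 now carries two double bonds, one to C1 and one to its nitrogen.

Gas phase, electronic energies, barriers from the minimum at the reactant end of the path; the geometries come from B3LYP-D3(BJ)/def2-SVP.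

At B3LYP-D3(BJ)/def2-SVP this step's barrier is 50.3 kcal/mol, at ωB97M-V/def2-TZVP 56.1 kcal/mol: a move by +5.8 kcal/mol. The class's own record, 194 steps computed alike: a median move of +2.6 kcal/mol, eight of ten from +1.6 kcal/mol to +4.5 kcal/mol: this step lies over the upper end of that span. To estimate the barrier at ωB97M-V/def2-TZVP of a next step computed alike, take its barrier at B3LYP-D3(BJ)/def2-SVP, add the median of the class and keep 1.9 kcal/mol as allowance; eight of ten or more of the counted steps lay inside. 5.8 kcal/mol is this step's miss with nothing added, 3.2 kcal/mol its miss with the median added (50.3 kcal/mol gives 52.9 kcal/mol, against 56.1 kcal/mol at ωB97M-V/def2-TZVP); the second is outside the allowance. This step is one of the 194 steps counted.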